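Which bonds have to be made and broken in `O=[C:1]1[CH:4]=[C:7](C(F)(F)F)[C@@H:6]1OC(F)(F)F>>O=[C:1]=[CH:4]/[C:7](C(F)(F)F)=[CH:6]/OC(F)(F)F`?

The step drawn here, read from left to right, is an electrocyclic ring opening of a cyclobutenone to a vinylketene.

C1-C6 breaks, and it is the one bond lost. No pair of atoms that stands apart in the reactant becomes bonded. The other three changes are changes of order between atoms that remain joined: C1-C4 rises to a double bond, C7-C6 rises to a double bond, and C4-C7 drops to a single bond.

What does the reactant hold at these atoms? Its ring has four carbon atoms, linked from C1 to C4 to C7 to C6 and back to C1. C1 is the carbonyl carbon, joined to C4 and C6 by single bonds. C4 bears one hydrogen and is double-bonded to C7. C7 bears the trifluoromethyl group. C6 bears one hydrogen and the trifluoromethoxy group, and it is the one stereocentre as drawn.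

What stays out of the change? One molecule goes in and one comes out, with no partner involved. No hydrogen moves. The trifluoromethyl group remains on C7, the trifluoromethoxy group remains on C6, and the carbon-fluorine bonds of both groups are untouched.

What is new in the product? The ring is gone, and with it the stereocentre. The open chain has a ketene unit at one end, with C1 bearing the oxygen and C4, and at the other end C6 is an alkene carbon bearing its hydrogen and the trifluoromethoxy group.

Barriers from the reactant at its lowest located minimum, in electronic energy, in the gas phase, on geometries optimised at B3LYP-D3(BJ)/def2-SVP.

This step's barrier reads 21.9 kcal/mol at B3LYP-D3(BJ)/def2-SVP and 20.6 kcal/mol at B3LYP-D3(BJ)/def2-TZVP, a move by -1.3 kcal/mol.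

The class's own record, 578 steps computed alike: a median move of -1.3 kcal/mol, eight of ten from -2.1 kcal/mol to -0.7 kcal/mol: this step lies inside that span.

In eight of ten or more of these steps the class's median, added to the barrier at B3LYP-D3(BJ)/def2-SVP, gave the barrier at B3LYP-D3(BJ)/def2-TZVP to within 0.8 kcal/mol: on a next step of the class computed alike allow for that much.

Held against this step: the sum, 20.6 kcal/mol, lies 0.0 kcal/mol from the barrier at B3LYP-D3(BJ)/def2-TZVP, 20.6 kcal/mol: inside the allowance.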